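`O(c1[c:2]c(c(C(N2Cc3c(C2)cccc3)=O)cc1C1CC1)O)C[CH:5]=[CH2:8]`

The bonds to name in this step are C8-C2 and C8-C5, and the reaction as drawn is `O(c1[c:2]c(c(C(N2Cc3c(C2)cccc3)=O)cc1C1CC1)O)C[CH:5]=[CH2:8]>>[c:2]12c(O)c(cc(C3CC3)c1OC[CH:5][CH2:8]2)C(N1Cc2c(C1)cccc2)=O`. C8-C2 is the new bond, between the radical carbon C2 of the ring and C8, the terminal carbon of the allyl group. C8-C5 falls to a single bond, and the drawing shows no bond that breaks outright. In the product the unpaired electron sits on C5. The drawing shows a six-membered ring closure by an aryl radical on an allyl group.

What stands around these atoms? C2 has a ring carbon on each side: one carries the hydroxyl group, and the other carries the oxygen that ties the allyl group to the ring through one methylene group. The amide carbonyl sits on the ring carbon next to the hydroxyl carbon, and a cyclopropyl group sits next to the oxygen-bearing carbon.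

How close do C8 and C2 come at the saddle point, and how much does the double bond stretch there? For that double bond, the calculation gives C8-C5 at 1.32 Å at the path's reactant end. The saddle point shows C8-C2 at 2.32 Å in the transition state and a C8-C5 distance of 1.34 Å in the transition state. The product structure has C8-C2 measuring 1.51 Å at the path's product end and a C8-C5 distance of 1.48 Å at the path's end.

How high is the climb, and where does the step finish? The origin of both energies and geometries is OrbMol v2, which is a neural network potential. From here on, the measure is gas-phase electronic energy, from the minimum on the reactant side. The ring closure carries a 7.5 kcal/mol barrier. For the whole step the calculation finds a reaction energy that comes to -41.1 kcal/mol between the two end minima. One initial conformer lies behind the barrier. The potential was fitted to ωB97M-V in def2-TZVPD.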